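How far does the barrier of this step differ when the level of theory is changed?

Let us begin with the ring of six reacting atoms at the saddle point of `C[C:4]1=[CH:1][CH:7]=[CH:6]C1.C1COC([CH:9]=[O:2])O1>>C[C@:4]12C[C@H:6]([CH:7]=[CH:1]1)[O:2][C@H:9]2C1OCCO1`: C4, C1, C7, C6, O2 and C9. As drawn, from left to right, this step is a hetero-Diels-Alder reaction of a diene with a heterodienophile.

Now read the two molecules on the left. The first is a five-membered carbon ring. It carries a methyl group on C4, has double bonds at C4-C1 and C7-C6, and a methylene carbon links C6 back to C4. The second is a formyl group, with C9 doubly bonded to O2, attached to a five-membered ring that holds two oxygen atoms.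

Compare that with the right-hand side. Two bonds form, C4-C9 and C6-O2. C1-C7 rises to a double bond. C4-C1 drops to a single bond, C7-C6 drops to a single bond, and C9-O2 drops to a single bond. The transition state is exo.

The saddle point and the minima on both sides were optimised at B3LYP-D3(BJ)/def2-SVP. The levels M06-2X/6-31G(d) and ωB97X-D/6-311+G(d,p) are single points on those structures. That leaves two open questions for you. What does each single point do to the barrier, and how high is the barrier at each level?

We need a common convention before any energy: unless something else is named, barriers are counted from the separated molecules and given in electronic energy, in the gas phase, at B3LYP-D3(BJ)/def2-SVP.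

Take the levels one functional after another, beginning with the shifts. With B3LYP-D3(BJ)/def2-SVP as the reference, M06-2X/6-31G(d)//B3LYP-D3(BJ)/def2-SVP gives a barrier, counted from the separated molecules, that is 1.2 kcal/mol higher, in electronic energy in the gas phase. Now the remaining level: with B3LYP-D3(BJ)/def2-SVP as the reference, ωB97X-D/6-311+G(d,p)//B3LYP-D3(BJ)/def2-SVP gives a barrier, counted from the separated molecules, that is 5.5 kcal/mol higher, in electronic energy in the gas phase.

With the shifts in hand, we can turn to the barriers themselves, in the same order. One set of structures, the saddle point and the minima on both sides as optimised at B3LYP-D3(BJ)/def2-SVP, gives a barrier in electronic energy above the separated molecules in the gas phase of 10.9 kcal/mol at B3LYP-D3(BJ)/def2-SVP, 12.1 kcal/mol at M06-2X/6-31G(d) and 16.4 kcal/mol at ωB97X-D/6-311+G(d,p).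

One more question concerns the far end of the path, the product `C[C@@]12C=C[C@@H](C1)O[C@H]2C1OCCO1`: what is the energy of the whole step? The geometry's own level brings a -14.9 kcal/mol reaction energy in electronic energy between the separate, relaxed molecules of the two sides at B3LYP-D3(BJ)/def2-SVP in the gas phase. The next single point brings a -21.7 kcal/mol reaction energy in electronic energy between the separate, relaxed molecules of the two sides at M06-2X/6-31G(d)//B3LYP-D3(BJ)/def2-SVP in the gas phase. The remaining one brings a -14.9 kcal/mol reaction energy in electronic energy between the separate, relaxed molecules of the two sides at ωB97X-D/6-311+G(d,p)//B3LYP-D3(BJ)/def2-SVP in the gas phase.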